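The bonds to be made and broken in `COC(=O)C[C:1]#[C:2][CH2:8][O:4][S:7]C>>COC(=O)C[C:1](=[C:2]=[CH2:8])[S@:7](C)=[O:4]` are C1-S7, which forms, and C8-O4, which breaks. As drawn, from left to right, this step is a [2,3]-sigmatropic rearrangement of a propargylic sulfenate to an allenyl sulfoxide. The reactant is an open chain with one carbon-carbon triple bond, C1-C2. C1 carries a methylene group attached to a methyl ester group, and C2 carries the methylene carbon C8. C8 bears O4, and O4 is singly bonded to S7, a divalent sulfur whose other partner is a methyl group. The reacting atoms C1, C2, C8, O4 and S7 are five atoms in a row along the chain, with C1 and S7 at its two ends. At the saddle point they form a ring of five atoms. In the product, C1 bears S7 through the new C1-S7 bond. C1-C2 and C2-C8 are the two double bonds of an allene, with C8 as its terminal methylene carbon. O4 is drawn doubly bonded to S7, and S7, a stereocentre in the drawing, bears C1, O4 and the methyl group. The geometries come from B3LYP-D3(BJ)/def2-SVP; the barriers, electronic energies in the gas phase, count from the reactant at its lowest located minimum. This step's barrier is 22.3 kcal/mol at B3LYP-D3(BJ)/def2-SVP and 22.2 kcal/mol at ωB97M-V/def2-TZVP: it moves by -0.1 kcal/mol. In its class the 138 steps computed alike have a median move of +1.5 kcal/mol; eight of ten of those steps lie between -0.5 kcal/mol and +4.0 kcal/mol: this step lies inside that span. Here the allowance outweighs the class's median move, +1.5 kcal/mol; for a next step computed alike, put the ωB97M-V/def2-TZVP barrier at the B3LYP-D3(BJ)/def2-SVP barrier plus the class's median, allowance 2.5 kcal/mol: among the steps counted the allowance covered eight of ten or more. Before anything is added, this step's two barriers stand 0.1 kcal/mol apart; the sum with the median is 23.8 kcal/mol, 1.6 kcal/mol the distance left: within the allowance; on this step the median added makes the miss larger, not smaller. The 138 steps counted do not include this step.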